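I start with the reaction as drawn: `C([N:1](CCC[CH2:4][Br:2])[C@H]1CC[C@H](n2c3ncnc(c3c(-c3ccc(cc3)Oc3ccccc3)c2)N)CC1)C(N)=O>>[N+:1]1(CC(=O)N)([CH2:4]CCC1)[C@H]1CC[C@@H](CC1)n1cc(-c2ccc(Oc3ccccc3)cc2)c2c(N)ncnc21.[Br-:2]`. The change drawn is a displacement of bromide by an amine of the same chain, which closes a ring.

The forecaster thought of charge at once. Two neutral centres would become a cation and an anion. The forecaster reasoned that nothing in the gas phase would offset that separation of charge. That should push the barrier up. The forecaster judged C4 an open primary carbon. Bromide should be a good leaving group, and that should keep the barrier in check. N1 would be harder to reach, with the cyclohexyl ring and the carbamoylmethyl arm on it. The forecaster argued that the amide group would also weaken N1 slightly as a nucleophile. Yet tertiary amines should be good nucleophiles. The forecaster assumed that so large a molecule would be polarizable enough to steady the growing charges. The short tether should bend the attack away from a straight line and cost a little energy. The forecaster pictured the amide hydrogens reaching toward the departing bromide in a weak contact. The cationic nitrogen should attract the bromide too, and the forecaster reasoned that both effects would ease the barrier.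

The forecaster reasoned that charge separation would demand a marked stretch of C4-Br2. N1-C4 should be well formed at the transition state, short of its final length but past a loose early contact.

I commit to that reasoning and turn to the calculation. Energies and coordinates come from OrbMol v2, which is a neural network potential. From here on, gas-phase electronic energy is meant, measured from the minimum on the reactant side.

How high is the step? The calculation arrives at a barrier of 25.2 kcal/mol. The blind forecast of 22.0 kcal/mol for the barrier lay 3.2 kcal/mol too low. The path was traced from a single initial conformer.

Next I weigh the product side against the reactant. This step has a reaction energy that comes to 1.8 kcal/mol between the path's two minima, with the products still together as an ion pair.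

Now the bonds. Wiberg bond orders were computed with GFN2-xTB. C4-Br2 breaks. The reactant shows C4-Br2 at 1.95 Å at the path's reactant end. The saddle point shows a C4-Br2 bond order of 0.51 at the saddle, beside a C4-Br2 length of 2.54 Å at the saddle. The forecast of 2.52 Å for C4-Br2 turned out 0.02 Å too short.

I turn to the other bond. N1-C4 forms. The product has N1-C4 at 1.54 Å in the path's last minimum. The saddle point shows an N1-C4 bond order of 0.36 at the transition state, beside N1-C4 measuring 2.01 Å at the saddle. The guess of 2.05 Å for N1-C4 was 0.04 Å too long. The potential approximates ωB97M-V with def2-TZVPD. The reaction energy is uphill only because nothing solvates the ions in the gas phase: in a polar solvent such a ring closure runs downhill, to the ammonium salt.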